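`COC(=O)OC[C@:7]1([F:1])[N:4]=[N:9]1>>COC(=O)OC[C:7][F:1].[N:4]#[N:9]`

`N#CC[C@:7]1([F:1])[N:4]=[N:9]1>>N#CC[C:7][F:1].[N:4]#[N:9]`

As drawn, from left to right, either reaction is a loss of dinitrogen from a diazirine to a carbene.

The core is the same in the methoxycarbonyloxy member and the cyano member: a three-membered diazirine ring, one carbon and two nitrogens. Labels: the ring carbon is C7, the nitrogens are N4 and N9, drawn with a double bond between them. C7 also carries F1 and a methylene carbon, and that methylene carbon starts the side chain. No bond forms between the labelled atoms in either reaction. C7-N4 and C7-N9 break, which opens the ring and sets N4 and N9 free as dinitrogen, drawn with a triple bond. F1 stays on C7. The one change between the two molecules sits on the methylene carbon. In the methoxycarbonyloxy member that carbon holds an oxygen, which leads on to a carbonyl carbon with a methoxy group: the methoxycarbonyloxy group. In the cyano member it holds the cyano group, attached through its carbon. Either way the changed group is off the reacting atoms: it is bonded to the atom next to C7, the carbon whose ring bonds break. Besides dinitrogen, each reaction gives a carbene, with C7 left with just two bonds, one to F1 and one to the methylene carbon, and the side chain intact.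

Which barrier is the lower is said only for gaps over 1.0 kcal/mol; no structure is optimised anew for the other kind of energy: geometries and harmonic frequencies are those of B3LYP-D3(BJ)/def2-SVP; the level and the medium stay the same throughout: B3LYP-D3(BJ)/def2-SVP, in the gas phase; for either member a barrier is the height above the reactant at its lowest located minimum; the free energies are for 298.15 K, each molecule taken as an ideal gas at 1 atm.

In electronic energy one finds a barrier of 33.9 kcal/mol for the methoxycarbonyloxy member and of 36.3 kcal/mol for the cyano member; the gap is 2.4 kcal/mol, and the lower barrier is the methoxycarbonyloxy member's.

The methoxycarbonyloxy member comes to a barrier of 31.6 kcal/mol in free energy, the cyano member to one of 34.0 kcal/mol; the methoxycarbonyloxy member's is the lower by 2.4 kcal/mol.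

The barriers move by -2.3 kcal/mol for the methoxycarbonyloxy member and by -2.3 kcal/mol for the cyano member between electronic energy and free energy; the gap, the cyano member's barrier less the methoxycarbonyloxy member's, stays at +2.4 kcal/mol: unchanged to the tenth.

Taking the counted pairs of the class together, 102 pairs of 78 reactions, barriers move by 2.3 kcal/mol in the median, gaps by 0.5 kcal/mol, each taken without its sign; in eight of ten pairs the gap moves by 1.2 kcal/mol at most; 60 of the pairs have a gap that is called in electronic energy: in free energy the order is kept in 50 of these, turned round in none and too close to call in 10; this pair is one of those counted.

When a further pair of the class is taken up, the estimate of the gap in free energy is the gap in electronic energy, to within 1.2 kcal/mol in eight cases of ten; against a gap's 0.5 kcal/mol, a barrier's own median move is 2.3 kcal/mol: twice as much or more; these numbers leave aside how near the harmonic treatment comes to the truth.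

The gap of this pair moves by 0.0 kcal/mol, which lies within the 1.2 kcal/mol that covers eight cases of ten; the methoxycarbonyloxy member has the lower barrier in electronic energy and in free energy alike: the order holds.

How often such an estimate holds was counted on some computed cases of the class; for further cases it may hold less often.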